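`CCC(=O)/[CH:6]=[CH:9]\[CH2:4][O:5][C:1]#[N:8]`

The ring to watch has six atoms, read round from the nitrogen: N8, C1, O5, C4, C9, C6. The reaction as drawn: `CCC(=O)/[CH:6]=[CH:9]\[CH2:4][O:5][C:1]#[N:8]>>CCC(=O)[C@H:6]([CH:9]=[CH2:4])[N:8]=[C:1]=[O:5]`. The starting molecule is an open chain that holds an allyl cyanate and a ketone. O5 sits on the methylene carbon C4 and carries the cyano group, with C1 triple-bonded to N8. C4 is joined to C9, and C9-C6 is the double bond, with C4 and the ketone carbon on the same side of it. C6 bears one hydrogen and the carbonyl of a propanoyl group. The shape at the saddle point is s-cis: the carbonyl oxygen lies on the same side of its bond to C6 as C9-C6. The nitrogen N8 bonds to C6, so N8-C6 forms, and O5-C4 breaks. C9-C6 drops to a single bond and C4-C9 rises to a double bond. New in the product is the isocyanate group on C6, where C1-O5 rises to a double bond and N8-C1 goes from triple to double. C4 is now the methylene end of a vinyl group on C6, and C6 is a stereocentre.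

Of this reaction's class 47 reactions are computed by us and summarised on a card (the numbers of one class's reactions, counted together); each is, as drawn, a [3,3]-sigmatropic rearrangement of an allylic cyanate or thiocyanate to an isocyanate or isothiocyanate; all of them start from an allyl cyanate. What changes across the card's reactions: the (Z) group on the end carbon of the allyl part of the cyanate; apart from that they are drawn alike. The level is ωB97M-V/def2-TZVP//B3LYP-D3(BJ)/def2-SVP in the gas phase, the energies are electronic, and a barrier counts from the minimum at the reactant end of the path. With 18.9 kcal/mol as their median, eight of ten of the card's barriers fall between 13.8 kcal/mol and 21.0 kcal/mol. The card checks itself: one member is left out and estimated by the median of the rest, and so each in turn; the mean miss is 1.7 kcal/mol, and for 70% of the members the estimate comes within two kcal/mol. The card's estimate for this reaction, made without it, comes to 18.9 kcal/mol. This reaction's calculated barrier is 19.2 kcal/mol. This barrier lies inside the span in which eight of ten of the card's barriers lie. The estimate missed by 0.3 kcal/mol, too low; that is smaller than the card's mean error of 1.7 kcal/mol. At the saddle point, the card has N8-C6 between 2.42 Å and 2.66 Å in eight of ten reactions and estimates 2.52 Å; calculated: 2.41 Å; the card has O5-C4 between 2.02 Å and 2.08 Å in eight of ten reactions and estimates 2.04 Å; calculated: 2.04 Å.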